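The two reactants are `[BH3-:3][NH3+:9]` and `c1ccc(/[CH:6]=[N:2]/c2ccoc2)cc1`. In the first, B3 carries a formal negative charge and is bonded to the hydrogen H3; its neighbour N9 carries a formal positive charge and is bonded to the hydrogen H9. In the second, C6 and N2 are joined by a double bond. C6 bears a phenyl ring and one hydrogen of its own, and N2 bears a furan ring, attached through a ring carbon that does not adjoin the ring oxygen. The products are `[BH2:3][NH2:9]` and `c1ccc([CH2:6][NH:2]c2ccoc2)cc1`. Reading one side against the other gives the list of changes. H3 leaves boron and ends on carbon: B3-H3 breaks and H3-C6 forms. H9 leaves the ammonium nitrogen and ends on the imine nitrogen: H9-N9 breaks and H9-N2 forms. C6-N2 drops to a single bond. The formal charges on B3 and N9 are gone in the product as drawn.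

Two hydrogens therefore pass from one molecule to the other, each between its own pair of heavy atoms. The drawn structures leave several things open. Does the path have one stage or several? Where on it does the transition state lie, and how high? For each hydrogen, how does the bond being given up stand against the bond being made at the top?

Two conventions come before the numbers: by bond order is meant the Wiberg bond order in the IAO basis, and barriers are counted from the complex of the two partners; unless something else is named they are given in electronic energy, in the gas phase, at B3LYP-D3(BJ)/def2-SVP.

On the shape of the path, the path has a single stage. The walk along it begins on the reactant side, where the things to look at are the distances from H9 to N2 and from H3 to C6, set against the two bonds that still hold these hydrogens. In the calculation, at 27% of the stretch of the path in which the bonds change the electronic energy at B3LYP-D3(BJ)/def2-SVP in the gas phase is 10.8 kcal/mol above the complex of the two partners, with H9-N2 at 1.63 Å (bond order 0.15), H3-C6 at 1.80 Å (0.12), H9-N9 at 1.06 Å (0.74), B3-H3 at 1.23 Å (0.82).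

The next thing to look for is the top of the profile. By the computed profile, the transition state lies at 49% of the stretch of the path in which the bonds change, and judged by how far the bond changes have come, the transition state is central. Its height comes out as a barrier of 17.1 kcal/mol in electronic energy above the complex of the two partners at B3LYP-D3(BJ)/def2-SVP in the gas phase. On the same geometry the second method gives a barrier of 20.8 kcal/mol in electronic energy above the complex of the two partners at ωB97M-V/def2-TZVP//B3LYP-D3(BJ)/def2-SVP in the gas phase.

Each hydrogen now has a partner on either side, and the question is how its two bonds compare there. For the hydrogen on its way from nitrogen to nitrogen, at the transition state, H9-N9 and H9-N2 are about equally far along. For the hydrogen on its way from boron to carbon, B3-H3 and H3-C6 are about equally far along at the transition state.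

What remains is the product end of the stretch. There the points of interest are the two new bonds to hydrogen in the amine, the distances that now separate H9 from N9 and H3 from B3, and the energy relative to the starting complex. Near the end of the computed path, at 96% of the stretch of the path in which the bonds change the electronic energy at B3LYP-D3(BJ)/def2-SVP in the gas phase is 9.8 kcal/mol below the complex of the two partners, with H9-N2 at 1.02 Å (bond order 0.86), H3-C6 at 1.12 Å (0.85), H9-N9 at 2.04 Å (0.04), B3-H3 at 1.90 Å (0.07).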